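Start with me at the reactant end of the path, where two separate molecules face each other and no bond has started to change. The step as drawn is `N#CC[N:8]=[N+:2]=[N-:1].CN(C)[CH:4]=[CH2:6]>>CN(C)[C@@H:4]1[N:8](CC#N)[N:2]=[N:1][CH2:6]1`. As drawn, from left to right, this step is a 1,3-dipolar cycloaddition of an azide to an alkene.

What do you have on the left? One molecule, `N#CC[N:8]=[N+:2]=[N-:1]`, is the azide: a chain of three nitrogens, N8, N2 and N1. N2, in the middle, carries the formal positive charge, and N1, at the open end of the chain, carries the formal negative charge. N8 is the nitrogen attached to carbon: it bears a methylene group, and that methylene group bears the cyano group. So the azide carries a cyanomethyl group at N8.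

The other molecule, `CN(C)[CH:4]=[CH2:6]`, is the alkene: two carbons, C4 and C6, joined by a double bond. C4 holds one hydrogen and the dimethylamino group, whose nitrogen is attached directly to it. C6 is a methylene end, with two hydrogens and no other group.

Which atoms have to meet? Look at the right side of the drawing and trace the labels. N8-C4 forms, and N1-C6 forms. These are the two new bonds, and they join the two ends of the azide chain to the two carbons of the alkene. Notice which pair is which: the nitrogen with the cyanomethyl group goes to the carbon with the dimethylamino group, and the open end of the chain goes to the methylene end.

What becomes of the multiple bonds? N8-N2 drops to a single bond, and C4-C6 drops to a single bond. N2-N1 is drawn as a double bond on both sides of the arrow. No bond breaks outright, and the formal charges of the azide are gone from the drawing on the right.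

The product, `CN(C)[C@@H:4]1[N:8](CC#N)[N:2]=[N:1][CH2:6]1`, has a five-membered ring made of C4, N8, N2, N1 and C6. C4 keeps its dimethylamino group, N8 keeps its cyanomethyl group, and C4 is drawn as a stereocentre.

Between the two ends lies the saddle point, and there the reacting atoms form a ring of five atoms.

A bond's progress is the share made of its change in Wiberg bond order from end to end of the path; the energies, electronic, in the gas phase, at B3LYP-D3(BJ)/def2-SVP, count from the complex of the two partners. The step has a barrier of 9.6 kcal/mol and a reaction energy of -21.9 kcal/mol. The saddle point in numbers: N8-C4 2.54 Å (bond order 0.13) and N1-C6 1.99 Å (bond order 0.46). On the mean the two forming bonds have come 30% of their way at the saddle point; the 434 steps of its class computed alike show a median of 35%, eight of ten between 26% and 39%: this step lies inside that span. These steps split at their median reaction energy, -21.0 kcal/mol: the more downhill half has its saddle points at a median of 34%, the other half at 37%: in this class the bonds have come less far at the saddle points of the more downhill steps; this step is of the more downhill half. Beside two other classes computed alike, from the most downhill on, each with its median reaction energy and the median of how far the bonds have come at its saddle points: a 1,3-dipolar cycloaddition of a sulfine (a thiocarbonyl oxide) to an alkyne, 405 steps: -57.5 kcal/mol, 30%; this step's class, 434 steps: -21.0 kcal/mol, 35%; a retro-Diels-Alder loss of an alkyne from a 7-oxanorbornadiene to a furan, 90 steps: +11.2 kcal/mol, 60%. On a next step of this step's class allow for 9 points to either side of the class's median: eight of ten or more of its steps lie within that; less far the more downhill that next step is. At the more reliable ωB97M-V/def2-TZVP the median reaction energy for the 1,3-dipolar cycloaddition of a sulfine to an alkyne would be about -50 kcal/mol in place of -57.5 kcal/mol.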